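Start at the reactant end of the path, where every bond is still as drawn. The step on the scheme is `C[C:9]1=[C:5](c2cccc(Cl)c2)[CH2:6]O[CH2:3]1>>C[c:9]1[c:5](-c2cccc(Cl)c2)[cH:6]o[cH:3]1.[H][H]`. As drawn, from left to right, this step is a loss of dihydrogen from a five-membered ring (a 1,4-elimination across the ring).

Take the left side first. It is a dihydrofuran: a five-membered ring of four carbons and one oxygen, with one carbon-carbon double bond, between C9 and C5. Going round the ring, C3 is bonded to C9, C9 to C5, C5 to C6, C6 to the ring oxygen, and that oxygen back to C3. C3 and C6 are the two methylene carbons of the ring. Each has the ring oxygen on one side and a carbon of the double bond on the other. C3 carries H3 and one other hydrogen; C6 carries H6 and one other hydrogen.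

Now the groups next to the reacting atoms. C9, the neighbour of C3, bears a methyl group. C5, the neighbour of C6, bears an aryl ring with one chlorine on it, meta to the bond that joins that ring to C5. The two methylene ends are therefore different: one stands next to the methyl-bearing carbon, the other next to the aryl-bearing carbon, and the ring oxygen links them.

The right side shows two molecules. One is dihydrogen, made of H6 and H3. The other is a furan with the same ring atoms. Nothing on either side carries a formal charge.

The changes can be read straight off the labels. H6-H3 forms. H6-C6 breaks, and C3-H3 breaks. So two bonds break and one forms, all in the same step. C3 and C6 each go from two hydrogens to one.

Inside the ring, the drawing moves the double bonds. C5-C9 drops to a single bond. C6-C5 rises to a double bond, and C9-C3 rises to a double bond. The product ring thus has two carbon-carbon double bonds, one at each side of the oxygen. The methyl group stays on C9, and the aryl ring stays on C5.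

At B3LYP-D3(BJ)/def2-SVP in the gas phase: electronic energies, counted from the minimum at the reactant end of the path; a bond's progress is the share made of its change in Wiberg bond order between the path's two ends. 51.1 kcal/mol is the barrier, +13.2 kcal/mol the reaction energy. At the saddle point H6-H3 measures 1.05 Å (bond order 0.43), H6-C6 measures 1.50 Å (bond order 0.46) and C3-H3 measures 1.52 Å (bond order 0.45). The 189 steps of its class, computed alike, have a median of 47% for how far the three forming and breaking bonds have come at the saddle point, and eight of ten lie between 45% and 55%; here it is 48% on the mean: this step lies inside that span. Halved at the median of their reaction energies, +10.5 kcal/mol, these steps show a median of 45% at the saddle points of the less uphill half and of 48% in the other half: in this class the bonds have come less far at the saddle points of the less uphill steps; this step is of the more uphill half. Three classes, computed alike and ordered by their median reaction energies, each with that median and, behind it, the median of how far the bonds have come at its saddle points: a retro-Diels-Alder loss of dinitrogen from the bicyclic adduct of an azine and an alkene, 376 steps: -35.3 kcal/mol, 39%; a 1,3-dipolar cycloaddition of a nitrile sulfide to a carbonyl group, 66 steps: -23.5 kcal/mol, 32%; this step's class, 189 steps: +10.5 kcal/mol, 47%. In this step's class the bonds have come within 8 points of the class's median in eight of ten or more of the steps: so much to allow for on a next step of the class; less far the less uphill that next step is. At the more reliable ωB97M-V/def2-TZVP the median reaction energy for the 1,3-dipolar cycloaddition of a nitrile sulfide to a carbonyl group would be about -36 kcal/mol in place of -23.5 kcal/mol.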